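The bonds to be made in `CNC(=O)[c:6]1[n:7][n:2][cH:1][n:4][n:8]1.C[C:10]#[CH:5]>>CNC(=O)[C@@:6]12[N:7]=[N:2][C@@H:1]([N:4]=[N:8]1)[CH:5]=[C:10]2C` are C6-C10 and C1-C5, and no bond is broken outright. The step drawn here, read from left to right, is a Diels-Alder reaction of an azine with an alkyne. The azine `CNC(=O)[c:6]1[n:7][n:2][cH:1][n:4][n:8]1` is a six-membered ring of C6, N7, N2, C1, N4 and N8, with its four nitrogen atoms in two adjacent pairs. C6 carries the methylamide group through the carbonyl carbon, and C1 carries a hydrogen. The alkyne `[CH:5]#[C:10]C` has C10 and C5 joined by a triple bond, with a methyl group on C10 and a hydrogen on C5. In the azine ring, C6-N7, C6-N8, N4-C1 and N2-C1 each drop to a single bond, and N7-N2 and N8-N4 each rise to a double bond. C10-C5 drops to a double bond. The product `CNC(=O)[C@:6]12[N:7]=[N:2][C@H:1]([CH:5]=[C:10]1C)[N:4]=[N:8]2` is bicyclic: C6 and C1 are bridgeheads spanned by three two-atom bridges. C6 now bears the methylamide group, N7, N8 and C10, and C1 bears a hydrogen, N2, N4 and C5.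

In this class two molecules meet at the saddle point; its barriers here are measured from the separated molecules, at B3LYP-D3(BJ)/def2-SVP, gas phase, on that level's own geometries and harmonic frequencies. The zero-point energy is the vibrational energy left at absolute zero; the saddle point's share less the starting point's is added to the electronic barrier. On this step a correction of +1.3 kcal/mol links the electronic barrier, 9.4 kcal/mol, to the barrier with zero-point energy, 10.7 kcal/mol. The corrections of 182 counted steps of the class have a median of +1.1 kcal/mol; four fifths lie from +0.8 kcal/mol to +1.5 kcal/mol; the step told here lies inside that range. For a further step of the class: its electronic barrier plus 1.1 kcal/mol, margin 0.4 kcal/mol: enough in at least four of five counted steps. Here: 9.4 kcal/mol plus 1.1 kcal/mol makes 10.5 kcal/mol, against 10.7 kcal/mol computed: 0.2 kcal/mol apart, inside the margin.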